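The bonds to be made and broken in this case are read from the step as drawn, with its atom labels: `Cl[C:6]1=[C:10](c2ccc(Br)cc2)[O:5][C:1](=[O:8])[C:4]1=[O:3]>>[O+:8]#[C-:1].Cl[C:6]([C:10](c1ccc(Br)cc1)=[O:5])=[C:4]=[O:3]`. As drawn, from left to right, this step is a loss of carbon monoxide from a furan-2,3-dione to an alpha-oxoketene.

Two bonds break, O5-C1 and C1-C4, and no bond forms between atoms that are unconnected in the reactant. The reactant, `[O:8]=[C:1]1[O:5][C:10](c2ccc(Br)cc2)=[C:6](Cl)[C:4]1=[O:3]`, is one molecule, built on a five-membered ring that holds one ring oxygen and two adjacent carbonyl groups. Both breaking bonds end at C1, the carbon that carries O8 as its carbonyl oxygen. On the product side, C1 and O8 make up a separate molecule, carbon monoxide, `[C-:1]#[O+:8]`, drawn with a triple bond between C1 and O8, a formal negative charge on C1 and a formal positive charge on O8. The second product, `[O:3]=[C:4]=[C:6](Cl)[C:10](=[O:5])c1ccc(Br)cc1`, is an open chain with no ring left of the reactant's five atoms. In that chain, O5-C10 rises to a double bond, which makes O5 the oxygen of a new ketone carbonyl group. C6-C10, the ring's carbon-carbon double bond in the reactant, drops to a single bond, and C4-C6 rises to a double bond. The ketene unit of the drawn product is the chain C6, C4, O3. C6 carries the chlorine atom on both sides of the step, and C10 carries the para-bromophenyl group, with C10 as the ketone carbon in the product.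

Both reaction energies are differences between the separate, relaxed molecules of the two sides, product side less reactant side; the level is B3LYP-D3(BJ)/def2-SVP in the gas phase, for geometries and harmonic frequencies too; the class is one in which one molecule becomes two. This step's reaction energy: 29.0 kcal/mol in electronic energy, 24.8 kcal/mol with zero-point energy; the correction is -4.2 kcal/mol. The correction is a change in zero-point energy, the energy that every vibration keeps even at absolute zero: one molecule ends as two, so some vibrations have turned into free motion, and the product side holds less zero-point energy. Taking every class together, over 8,144 computed steps in which one molecule becomes two, none larger than 24 non-hydrogen atoms, around a median of -3.8 kcal/mol, four in five of the corrections lie from -5.0 kcal/mol to -2.4 kcal/mol; so a step of no known class is estimated by its electronic reaction energy less 3.8 kcal/mol, with 1.4 kcal/mol as the margin. -4.3 kcal/mol is the median correction of 350 counted steps of this one class; four in five of them lie from -4.5 kcal/mol to -3.9 kcal/mol; this step lies inside that range. The reaction energy with zero-point energy of a further step of this class is estimated by its electronic reaction energy less 4.3 kcal/mol, the margin being 0.4 kcal/mol, as far as that range reaches from the median; such a margin covers the correction alone and says nothing of how accurate either reaction energy is. Worked on this step, the rule by the count of molecules gives 25.2 kcal/mol; computed: 24.8 kcal/mol; 0.4 kcal/mol apart, inside the count's margin of 1.4 kcal/mol. By the class's rule the estimate is 29.0 kcal/mol less 4.3 kcal/mol, or 24.7 kcal/mol: a gap of 0.1 kcal/mol to the computed 24.8 kcal/mol, inside that rule's margin of 0.4 kcal/mol; on this step the class's rule is the closer of the two. B3LYP-D3(BJ)/def2-SVP puts this step's electronic reaction energy too high: on the same geometries ωB97M-V/def2-TZVP gives +20.3 kcal/mol.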